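Before any energy, what sits on the reacting atoms? The step as drawn is `O=C1CC[N+:9](=[CH2:1])[N-:5]1.C/[CH:3]=[CH:8]/CO>>C[C@@H:3]1[CH2:1][N:9]2CCC(=O)[N:5]2[C@H:8]1CO`. On the left, C1 is a methylene end bonded to N9, which carries the formal plus charge, while N5, with the formal minus charge, has the carbonyl carbon of the ring as its neighbour. N5 and N9 are neighbours in a five-membered ring. On the alkene, C3 bears a methyl group and C8 a hydroxymethyl group. What has to change? The C1-C3 bond forms and the N5-C8 bond forms; C1-N9 drops to a single bond and C3-C8 drops to a single bond. In the product, N5, N9, C1, C3 and C8 make up a new five-membered ring.

The step drawn here, read from left to right, is a 1,3-dipolar cycloaddition of an azomethine imine to an alkene.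

The saddle point in the calculation has the exo shape, with the methyl group as reference group. This saddle point and the minima on both sides were optimised at B3LYP-D3(BJ)/def2-SVP, and each of the other levels below is a single point on those structures. Three things remain open. How high does the saddle point stand? What reaction energy comes with it? And how far do these numbers differ from level to level?

The setting, unless another is named: electronic energy, B3LYP-D3(BJ)/def2-SVP, the gas phase, with a barrier measured from the separated molecules. The calculation arrives at a barrier that comes to 2.8 kcal/mol in electronic energy above the separated molecules at B3LYP-D3(BJ)/def2-SVP in the gas phase. The step ends with a reaction energy of -50.2 kcal/mol in electronic energy between the separate, relaxed molecules of the two sides at B3LYP-D3(BJ)/def2-SVP in the gas phase.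

What does B3LYP/def2-SVP make of the same structures? Here the energies come to a barrier that comes to 12.5 kcal/mol in electronic energy above the separated molecules at B3LYP/def2-SVP//B3LYP-D3(BJ)/def2-SVP in the gas phase. Beside it stands a reaction energy of -41.7 kcal/mol in electronic energy between the separate, relaxed molecules of the two sides at B3LYP/def2-SVP//B3LYP-D3(BJ)/def2-SVP in the gas phase. How large is the gap to the geometry's own level? In electronic energy in the gas phase, the change from B3LYP-D3(BJ)/def2-SVP to B3LYP/def2-SVP//B3LYP-D3(BJ)/def2-SVP raises the barrier, counted from the separated molecules, by 9.7 kcal/mol.

Then PBE0-D3(BJ)/def2-SVP: how far does it sit from the geometry's own level? In electronic energy in the gas phase, the change from B3LYP-D3(BJ)/def2-SVP to PBE0-D3(BJ)/def2-SVP//B3LYP-D3(BJ)/def2-SVP moves the barrier, counted from the separated molecules, by 0.9 kcal/mol: the two values count as about the same. In figures, the calculation has a barrier that comes to 1.9 kcal/mol in electronic energy above the separated molecules at PBE0-D3(BJ)/def2-SVP//B3LYP-D3(BJ)/def2-SVP in the gas phase and a barrier that comes to 13.5 kcal/mol in electronic energy above the complex of the two partners at PBE0-D3(BJ)/def2-SVP//B3LYP-D3(BJ)/def2-SVP in the gas phase. The depth of the complex is no sharp number here: in a double-zeta basis close partners borrow each other's basis functions, and that lowers both the complex and the transition state by a few kcal/mol against the separated molecules. The step ends with a reaction energy of -59.1 kcal/mol in electronic energy between the separate, relaxed molecules of the two sides at PBE0-D3(BJ)/def2-SVP//B3LYP-D3(BJ)/def2-SVP in the gas phase.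

One level remains, ωB97X-D/def2-SVP. What barrier belongs to it on these structures? The calculation puts there a barrier that comes to 5.2 kcal/mol in electronic energy above the separated molecules at ωB97X-D/def2-SVP//B3LYP-D3(BJ)/def2-SVP in the gas phase. It pairs that with a reaction energy of -59.0 kcal/mol in electronic energy between the separate, relaxed molecules of the two sides at ωB97X-D/def2-SVP//B3LYP-D3(BJ)/def2-SVP in the gas phase. And the distance to the geometry's own level? In electronic energy in the gas phase, the change from B3LYP-D3(BJ)/def2-SVP to ωB97X-D/def2-SVP//B3LYP-D3(BJ)/def2-SVP raises the barrier, counted from the separated molecules, by 2.4 kcal/mol. Outside that comparison, ωB97M-V/def2-TZVP, which benchmarks usually find more accurate, gives this step a barrier of 9.2 kcal/mol above the separated molecules and a reaction energy of -51.0 kcal/mol on the same geometries.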